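Notes to myself on one saddle point, for when I come back to it.

The drawing first: `FC(F)[C:2]#[N+:9][S-:8].C/[CH:4]=[N:7]/c1ccc(F)cc1>>C[C@@H:4]1[C:2](C(F)F)=[N:9][S:8][N:7]1c1ccc(F)cc1`. C2 carries the difluoromethyl group and is triple-bonded to N9. N9 is bonded to the terminal S8, with a formal plus charge on N9 and a formal minus charge on S8. In the other partner, C4 carries a methyl group and one hydrogen and is double-bonded to N7. N7 carries a phenyl ring with fluorine para to the nitrogen. Two bonds form, C2-C4 and S8-N7. C4-N7 drops to a single bond. C2-N9 is triple on the left of the arrow and double on the right. The product holds a five-membered ring with sulfur and two nitrogens in it.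

The step drawn here, read from left to right, is a 1,3-dipolar cycloaddition of a nitrile sulfide to an imine. This way round is computed here as a rival to the other one; whether partners of these two kinds take it in an experiment is not said here.

Open questions: how high is the saddle point of this step? What becomes of that height as one kind of energy gives way to the next? And what do other levels of theory give on the same geometries?

Convention for these notes: barriers are counted from the separated molecules; unless something else is named they are given in electronic energy, in the gas phase, at ωB97M-V/def2-TZVP//B3LYP-D3(BJ)/def2-SVP. The saddle point comes out with a barrier in electronic energy above the separated molecules at ωB97M-V/def2-TZVP//B3LYP-D3(BJ)/def2-SVP in the gas phase that comes to 11.6 kcal/mol.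

Now the kinds of energy, one at a time. Zero-point energy is the vibrational energy that a molecule keeps even in its lowest vibrational state. With that term included, the step has a barrier in electronic energy with zero-point energy above the separated molecules at ωB97M-V/def2-TZVP//B3LYP-D3(BJ)/def2-SVP in the gas phase that comes to 12.6 kcal/mol. Enthalpy comes next, with a barrier in enthalpy above the separated molecules at ωB97M-V/def2-TZVP//B3LYP-D3(BJ)/def2-SVP in the gas phase that comes to 12.1 kcal/mol. For the shift itself, going from electronic energy to enthalpy at B3LYP-D3(BJ)/def2-SVP in the gas phase moves the barrier, counted from the separated molecules, by 0.5 kcal/mol, which counts as about the same.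

Free energy in its harmonic form gives a barrier in free energy (harmonic, 1 atm) above the separated molecules at ωB97M-V/def2-TZVP//B3LYP-D3(BJ)/def2-SVP in the gas phase that comes to 26.0 kcal/mol. The matching shift: going from electronic energy to free energy (harmonic, 1 atm) at B3LYP-D3(BJ)/def2-SVP in the gas phase raises the barrier, counted from the separated molecules, by 14.4 kcal/mol. Treating the low modes after Grimme gives a barrier in free energy (low modes after Grimme, 1 atm) above the separated molecules at ωB97M-V/def2-TZVP//B3LYP-D3(BJ)/def2-SVP in the gas phase that comes to 26.9 kcal/mol. Here too there is a shift to note: going from electronic energy to free energy (low modes after Grimme, 1 atm) at B3LYP-D3(BJ)/def2-SVP in the gas phase raises the barrier, counted from the separated molecules, by 15.3 kcal/mol.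

Then the standard state. The harmonic form now carries a barrier in free energy (harmonic, 1 M) above the separated molecules at ωB97M-V/def2-TZVP//B3LYP-D3(BJ)/def2-SVP in the gas phase that comes to 24.1 kcal/mol. The Grimme form carries a barrier in free energy (low modes after Grimme, 1 M) above the separated molecules at ωB97M-V/def2-TZVP//B3LYP-D3(BJ)/def2-SVP in the gas phase that comes to 25.0 kcal/mol. As shifts, going from electronic energy to free energy (harmonic, 1 M) at B3LYP-D3(BJ)/def2-SVP in the gas phase raises the barrier, counted from the separated molecules, by 12.5 kcal/mol, and going from electronic energy to free energy (low modes after Grimme, 1 M) at B3LYP-D3(BJ)/def2-SVP in the gas phase raises the barrier, counted from the separated molecules, by 13.4 kcal/mol.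

Next, keep the geometries and swap only the method. With the saddle point and the minima on both sides kept as optimised at B3LYP-D3(BJ)/def2-SVP, the barrier in electronic energy above the separated molecules in the gas phase comes to 3.1 kcal/mol at B3LYP-D3(BJ)/def2-SVP, 13.2 kcal/mol at B3LYP/6-31G(d), 11.2 kcal/mol at ωB97X-D/6-311+G(d,p), 13.2 kcal/mol at ωB97X-D/def2-TZVP and 11.6 kcal/mol at ωB97M-V/def2-TZVP. Taken as shifts, in electronic energy in the gas phase, the change from B3LYP-D3(BJ)/def2-SVP to B3LYP/6-31G(d)//B3LYP-D3(BJ)/def2-SVP raises the barrier, counted from the separated molecules, by 10.1 kcal/mol. Next in line, in electronic energy in the gas phase, the change from B3LYP-D3(BJ)/def2-SVP to ωB97X-D/6-311+G(d,p)//B3LYP-D3(BJ)/def2-SVP raises the barrier, counted from the separated molecules, by 8.1 kcal/mol. And for the third, in electronic energy in the gas phase, the change from B3LYP-D3(BJ)/def2-SVP to ωB97X-D/def2-TZVP//B3LYP-D3(BJ)/def2-SVP raises the barrier, counted from the separated molecules, by 10.1 kcal/mol.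

Where does the step lead? The path ends with a reaction energy of -25.4 kcal/mol in electronic energy between the minima at the two ends of the path at B3LYP-D3(BJ)/def2-SVP in the gas phase. The step closes with a reaction energy of -37.1 kcal/mol in electronic energy between the minima at the two ends of the path at ωB97M-V/def2-TZVP//B3LYP-D3(BJ)/def2-SVP in the gas phase.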